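Begin with what you can read off the drawing: `c1c(c[c:8]c(c1/C=N/O)OC[CH:9]=[CH2:1])-n1ccc(c1)C(c1ccccc1)=O>>c1cc(ccc1)C(=O)c1cn(cc1)-c1cc(/C=N/O)c2[c:8](c1)[C@H:9]([CH2:1])CO2`. Look at C8. It is a carbon of the central benzene ring, it carries the radical, and it bears no hydrogen. One of its neighbours in the ring carries the ether oxygen. That oxygen is joined to a methylene group, and the methylene group is joined to C9, which is doubly bonded to the terminal C1. The oxime sits on the next ring carbon beyond the oxygen-bearing one. Opposite the oxygen-bearing carbon, the ring holds the nitrogen of a pyrrole, and that pyrrole carries a benzoyl group.

So what has to change? C9-C8 forms, and nothing breaks as drawn. C1-C9 becomes single. The new ring in the product has five members, and the radical now sits on a methylene end. In kind, the step is a five-membered ring closure by an aryl radical on an allyl group.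

How far has the new bond closed at the transition state, and what has happened to its neighbour? You find a C9-C8 distance of 2.31 Å in the transition structure, along with C1-C9 measuring 1.34 Å at the saddle. For comparison, the calculation gives C1-C9 measuring 1.32 Å at the start of the path. The finished ring shows C9-C8 measuring 1.52 Å at the end of the path, beside C1-C9 at 1.48 Å in the path's last minimum.

Now for the energies. A word on what they mean: barriers count from the path's first minimum, in gas-phase free energy (298 K, 1 atm, low modes treated after Grimme). Both geometries and energies were computed with OrbMol v2 (a neural network potential). How high is the climb? The calculation finds a barrier of 2.6 kcal/mol. And the balance of the whole step? It comes with a -33.5 kcal/mol reaction energy, from the first minimum to the last. The path was followed from a single initial conformer. The potential approximates ωB97M-V in def2-TZVPD.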